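I start at the reactant end, with the reaction as drawn: `CC(C)(C)/[CH:7]=[N+:9](/C)[O-:6].FC[C:3]#[CH:1]>>CC(C)(C)[C@H:7]1[N:9](C)[O:6][CH:1]=[C:3]1CF`. As drawn, from left to right, this step is a 1,3-dipolar cycloaddition of a nitrone to an alkyne.

I take the left partner, `CC(C)(C)/[CH:7]=[N+:9](/C)[O-:6]`. C7 carries a hydrogen and a tert-butyl group, and it is double-bonded to N9. N9 carries a methyl group and the positive charge. O6 is bonded to N9 and carries the negative charge. So C7, N9 and O6 make a chain of three atoms.

Now the right partner, `FC[C:3]#[CH:1]`. C3 and C1 share a triple bond. C1 carries a hydrogen. C3 carries a fluoromethyl group.

The product is `CC(C)(C)[C@H:7]1[N:9](C)[O:6][CH:1]=[C:3]1CF`. I count its ring: C7, N9, O6, C1, C3. That is five atoms. Two bonds form, C7-C3 and O6-C1. The chain ends C7 and O6 have taken up C3 and C1, so the ring closes. C7-N9 drops to a single bond. C3-C1 is triple on the left and double on the right. N9 and O6 carry no formal charge in the product. The tert-butyl group stays on C7, the methyl group on N9 and the fluoromethyl group on C3.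

Now I follow the path. I need a convention for its numbers: unless the sentence names something else, read every energy as electronic energy at B3LYP-D3(BJ)/def2-SVP in the gas phase and every barrier as measured from the complex of the two partners. For the bonds, the charges are IAO charges and the bond orders are of Wiberg's kind, in the IAO basis.

I look at C7-C3 and O6-C1. The point at 1% of the stretch of the path in which the bonds change has an electronic energy at B3LYP-D3(BJ)/def2-SVP in the gas phase of 8.9 kcal/mol above the complex of the two partners, with 2.77 Å for C7-C3 (bond order 0.05), 2.48 Å for O6-C1 (0.08).

Where does the transition state lie? The transition state lies at 42% of the stretch of the path in which the bonds change. The calculation finds a barrier that comes to 16.6 kcal/mol above the complex of the two partners, in electronic energy at B3LYP-D3(BJ)/def2-SVP in the gas phase. Beside it I set a barrier that comes to 19.4 kcal/mol above the complex of the two partners, in electronic energy at ωB97M-V/def2-TZVP//B3LYP-D3(BJ)/def2-SVP in the gas phase.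

Which of the two new bonds has come further at the transition state? O6-C1 and C7-C3 are about equally far along at the transition state. And how far have they come? The two forming bonds have made 29% of their change in bond order at the transition state, on average: by that measure (under 40% early, over 60% late) it is early; where it lies on the way, in per cent of the stretch, is another measure.

I go on to C7-C3 and O6-C1 again. The point at 50% of the stretch of the path in which the bonds change has an electronic energy at B3LYP-D3(BJ)/def2-SVP in the gas phase of 15.7 kcal/mol above the complex of the two partners, with 2.20 Å for C7-C3 (bond order 0.38), 1.97 Å for O6-C1 (0.44). The point at 50% of that stretch is not the path's end: its energy stands 59.6 kcal/mol above the minimum at the product end of the path. The calculation assigns the step a reaction energy of -43.9 kcal/mol between the minima at the two ends of the path, in electronic energy at B3LYP-D3(BJ)/def2-SVP in the gas phase.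

Do C7-C3 and O6-C1 change together or one after the other? Along the path O6-C1 and C7-C3 change together. Bond by bond, C7-C3 reaches half of its change at 57% of the stretch of the path in which the bonds change, and O6-C1 reaches half of its change at 57% of that stretch.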